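`[CH:5]#[N+:1][O-:8].C=CC(=O)[CH:4]=[CH2:7]>>C=CC(=O)[C@@H:4]1[CH:5]=[N:1][O:8][CH2:7]1`

`Br[C:5]#[N+:1][O-:8].C=CC(=O)[CH:4]=[CH2:7]>>C=CC(=O)[C@@H:4]1[C:5](Br)=[N:1][O:8][CH2:7]1`

The two reactions drawn here belong to one class: read from left to right, each is a 1,3-dipolar cycloaddition of a nitrile oxide to an alkene.

A single change separates the two drawings: the hydrogen member has a hydrogen atom on C5, and the bromo member has a bromine atom on C5. In both members, C5 of the nitrile oxide is triple-bonded to N1, N1 bears a formal positive charge and is singly bonded to O8, and O8 bears a formal negative charge. The partner is the same molecule in both members, divinyl ketone: a carbonyl group flanked by two vinyl groups. One of these reacts through its C4-C7 double bond, with C4 attached to the carbonyl carbon and C7 as the terminal methylene end; the carbonyl group and the other vinyl group are drawn unchanged. In each member two bonds form, C5-C4 and O8-C7, and no bond breaks outright: C5-N1 drops from a triple to a double bond, and C4-C7 drops to a single bond. The changed group sits directly on a reacting atom, C5, which gains the new bond to C4. Each product is a neutral isoxazoline, a five-membered ring of C4, C5, N1, O8 and C7 with a double bond between C5 and N1. C4 of the ring bears the carbonyl group with its remaining vinyl group, and C5 keeps its hydrogen atom in the hydrogen member's product and its bromine atom in the bromo member's.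

A barrier means, for both members, the height above the separated molecules; no structure is optimised anew in the solvent model: the geometries are the gas-phase ones; which barrier is the lower is said only for gaps over 1.0 kcal/mol; every barrier below is an electronic energy at B3LYP-D3(BJ)/def2-SVP.

For the hydrogen member the barrier in the gas phase is 8.6 kcal/mol, for the bromo member it is 3.8 kcal/mol: the bromo member has the lower barrier, by 4.8 kcal/mol.

The hydrogen member's barrier stands at 9.4 kcal/mol and the bromo member's at 4.6 kcal/mol in a conductor-like polarizable continuum model of toluene: the bromo member has the lower barrier, by 4.8 kcal/mol.

The barriers move by +0.8 kcal/mol for the hydrogen member and by +0.8 kcal/mol for the bromo member between the gas phase and the conductor-like model of toluene: taken as the bromo member's barrier less the hydrogen member's, the gap is -4.8 kcal/mol before the change and after, the same to the tenth.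

Across 781 counted pairs of 884 reactions in this class, a barrier's move has a median size of 0.9 kcal/mol, a gap's move one of 0.2 kcal/mol, and eight of ten gaps move by no more than 0.4 kcal/mol; the order that is called in the gas phase, in 445 pairs, stands in the conductor-like model of toluene in 420, is turned round in none and is too close to call in 25; this pair is one of those counted.

When a further pair of the class is taken up, the gap in the gas phase carries over to the conductor-like model of toluene as it is, within 0.4 kcal/mol in eight cases of ten; a barrier by itself moves by 0.9 kcal/mol in the median, at least twice as far as a gap (0.2 kcal/mol); what is counted is what the change of medium does to a pair's gap, not the error of the continuum model.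

This pair's gap moves by 0.0 kcal/mol, within the allowance of 0.4 kcal/mol; the pair's order holds: the bromo member has the lower barrier in the gas phase and in the conductor-like model of toluene.

How often such an estimate holds was counted on some computed cases of the class; for further cases it may hold less often.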